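Groups at the reacting atoms, straight from the drawing: in `[CH2:2]=[CH:9][C:7](=[CH2:6])C#N` a cyano group sits on C7, an inner carbon of the diene, with the methylene end C6 right next to it. The other end of the diene, the methylene C2, is reached through C9, which carries one hydrogen. In `C[C:5](=[S:8])c1ccccc1` the carbon C5 holds a methyl group and a phenyl ring besides its double bond to S8. The whole step as drawn: `N#C[C:7]([CH:9]=[CH2:2])=[CH2:6].C[C:5](c1ccccc1)=[S:8]>>C[C@@:5]1(c2ccccc2)[CH2:6][C:7](C#N)=[CH:9][CH2:2][S:8]1`. As drawn, from left to right, this step is a hetero-Diels-Alder reaction of a diene with a thiocarbonyl compound.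

Two bonds form. C6-C5 joins the methylene end beside the cyano-bearing carbon to the thiocarbonyl carbon, and C2-S8 joins the far methylene end to sulfur. C5-S8 drops to a single bond. C6-C7 and C9-C2 each drop to a single bond, and C7-C9 rises to a double bond. New in `C[C@@:5]1(c2ccccc2)[CH2:6][C:7](C#N)=[CH:9][CH2:2][S:8]1` is a six-membered ring with one sulfur atom in it: four of its atoms are the diene carbons, and the other two are C5 and S8. C5 now bears the methyl group, the phenyl ring, S8 and C6, four different substituents, and the drawing gives it one configuration. S8 now bears two carbons, C5 and C2.

Counted from the separated molecules: electronic energies, gas phase, geometries from B3LYP-D3(BJ)/def2-SVP throughout. At B3LYP/def2-SVP this step's barrier is 18.3 kcal/mol, at B3LYP-D3(BJ)/def2-SVP 6.7 kcal/mol: a move by -11.6 kcal/mol. The 148 steps of its class computed alike show -12.4 kcal/mol in the median for that change, eight of ten between -14.7 kcal/mol and -9.6 kcal/mol: this step lies inside that span. Take what B3LYP/def2-SVP gives for the barrier of a next step computed alike, add the class's median, and the result estimates the B3LYP-D3(BJ)/def2-SVP barrier within an allowance of 2.8 kcal/mol: in eight of ten cases or more a counted step stayed within the allowance. By themselves this step's two barriers differ by 11.6 kcal/mol; after the median is added the sum, 5.9 kcal/mol, stands 0.8 kcal/mol away, within the allowance. This step is one of the 148 steps counted.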